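`CC(C)(OC(F)(F)F)[C:6]#[CH:1].Cl[B:9](Cl)[Cl:7]>>CC(C)(OC(F)(F)F)/[C:6](=[CH:1]/[Cl:7])[B:9](Cl)Cl`

`CC(C)(c1ccccc1)[C:6]#[CH:1].Cl[B:9](Cl)[Cl:7]>>CC(C)(c1ccccc1)/[C:6](=[CH:1]/[Cl:7])[B:9](Cl)Cl`

Read from left to right, both reactions drawn here are of one class: each is a haloboration of an alkyne, boron and the halogen adding to one side over four centres.

The single change between the two structures is one group on the carbon that carries the alkyne. The trifluoromethoxy member has a trifluoromethoxy group there, joined through its oxygen, and the phenyl member has a phenyl ring there, joined through a ring carbon. The rest of the drawing is the same in both. Each alkyne is a terminal one: C1 carries the one alkyne hydrogen, and C6 is triple-bonded to C1. C6 is also attached to a carbon that has no hydrogen and holds two methyl groups beside the changed group. The partner in both reactions is boron trichloride, with B9 as its boron and Cl7 as one of its three chlorines.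

Both reactions make and break the same bonds. Two bonds form, C6-B9 and C1-Cl7, and one breaks, B9-Cl7. C6-C1 is drawn triple in the alkyne and double in the product. The changed group stands on the carbon next to C6, one bond away from an atom that gains a bond, and none of its own bonds forms or breaks.

Each product is a substituted alkene. C6 holds B9, now with two chlorines, along with the carbon that bears the changed group. C1 holds Cl7 and its hydrogen, and B9 and Cl7 are drawn on the same side of the double bond.

The kind of energy and the level stay the same throughout: electronic energy, at B3LYP-D3(BJ)/def2-SVP; both members' barriers are counted from the separated molecules; the energies in both media rest on the geometries optimised in the gas phase; which barrier is the lower is said only for gaps over 1.0 kcal/mol.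

The barriers in the gas phase are 12.6 kcal/mol for the trifluoromethoxy member and 14.0 kcal/mol for the phenyl member: the trifluoromethoxy member has the lower barrier, by 1.4 kcal/mol.

In a conductor-like polarizable continuum model of toluene one finds a barrier of 11.5 kcal/mol for the trifluoromethoxy member and of 11.7 kcal/mol for the phenyl member: 0.2 kcal/mol apart, and so too close to call.

Going from the gas phase to the conductor-like model of toluene, the barrier of the trifluoromethoxy member moves by -1.1 kcal/mol, that of the phenyl member by -2.3 kcal/mol; taken as the phenyl member's barrier less the trifluoromethoxy member's, the gap is +1.4 kcal/mol in the gas phase and +0.2 kcal/mol in the conductor-like model of toluene, a move of 1.2 kcal/mol.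

Over 50 counted pairs, made of 59 reactions of this class, 1.9 kcal/mol is the median size of a barrier's move and 0.2 kcal/mol that of a gap's; eight of ten gaps move by 1.0 kcal/mol or less; of the 34 pairs whose gap is called in the gas phase, the order in the conductor-like model of toluene is the same in 32, the reverse in none and too close to call in 2; this pair is among those counted.

When a further pair of the class is taken up, take the gap in the gas phase as the estimate of the gap in the conductor-like model of toluene, usually to within 1.0 kcal/mol; a single barrier is another matter: its median move, 1.9 kcal/mol, is at least twice the gap's, 0.2 kcal/mol; the 1.0 kcal/mol comes from the spread of the gaps' moves and says nothing of the error of the continuum model.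

Worked on this pair: a move of 1.2 kcal/mol, beyond the allowance of 1.0 kcal/mol; and the order that is called in the gas phase cannot be called in the conductor-like model of toluene.

How often such an estimate holds was counted on some computed cases of the class; for further cases it may hold less often.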